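`Cl[c:3]1o[cH:2][cH:6][cH:5]1.O=C[CH:4]=[CH2:8]`

In the one molecule, a furan, chlorine sits on C3, which is bonded to the ring oxygen; C2, the other carbon bonded to that oxygen, carries a hydrogen. In the other molecule, acrolein, a formyl group sits on C4, and C8, the other end of the carbon-carbon double bond, is a methylene end. The step as drawn is `Cl[c:3]1o[cH:2][cH:6][cH:5]1.O=C[CH:4]=[CH2:8]>>O=C[C@H:4]1[C@@:3]2(Cl)O[C@H:2]([CH:6]=[CH:5]2)[CH2:8]1`.

The step drawn here, read from left to right, is a Diels-Alder reaction.

Which bonds are new on the product side? C3-C4 and C2-C8 form, and the two molecules become one. No bond breaks.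

What becomes of the double bonds? In acrolein, C4-C8 drops to a single bond. In the furan ring, C3-C5 and C6-C2 each drop to a single bond, and C5-C6 rises to a double bond.

What is the product? It is a six-membered carbon ring of C2, C6, C5, C3, C4 and C8, with the oxygen as a bridge between C2 and C3.

What sits at the reacting atoms on the product side? Chlorine and the bridging oxygen share C3, which has no hydrogen. C4 bears the formyl group and one hydrogen, C2 bears one hydrogen, and C8 bears two.

Each reaction energy is taken between the separate, relaxed molecules of the two sides; one set of geometries, optimised at B3LYP-D3(BJ)/def2-SVP, serves both levels; electronic energies in the gas phase are used throughout.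

The reaction energy of this step is -2.7 kcal/mol at B3LYP/def2-SVP, -10.8 kcal/mol at B3LYP-D3(BJ)/def2-SVP: the reaction energy shifts by -8.1 kcal/mol.

Within the class, over 4,069 counted steps, the shift has a median of -9.3 kcal/mol, eight of ten from -11.3 kcal/mol to -7.7 kcal/mol; this step, one of those counted, lies inside that span.

For a further step in this class, the estimate of the reaction energy at B3LYP-D3(BJ)/def2-SVP is the value at B3LYP/def2-SVP less 9.3 kcal/mol, allowing 2.0 kcal/mol, as far as that span reaches from the median; the margin tells how well the one level can stand in for the other in this class, not how accurate either is.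

Worked on this step, -2.7 kcal/mol less 9.3 kcal/mol makes -12.0 kcal/mol, against -10.8 kcal/mol at B3LYP-D3(BJ)/def2-SVP; 1.2 kcal/mol apart, inside the margin.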